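I start with what the drawing shows me. The reactant is `COC(C)(C)CN=O`, with labels `C[O:5][C:6](C)(C)[CH2:3][N:7]=O`. O5 carries a methyl group and is bonded to C6. C6 carries two methyl groups and is bonded to C3. C3 is a methylene carbon, and it holds the nitroso nitrogen N7. The products are `CON=O` and `C=C(C)C`.

Now the bonds. O5-N7 forms. N7-C3 breaks. O5-C6 breaks. C6-C3 rises to a double bond. I count the reacting atoms: O5, C6, C3, N7. They make a ring of four atoms at the transition state.

What would one expect from the structures alone? The forecaster reasoned that the bond from carbon to a nitroso nitrogen is weak. It reasoned that C3 is a primary carbon with no help from its neighbours, so stretching N7-C3 should cost the least, but that reason is mistaken: such a carbon does nothing to ease the stretch, and the bond is weak because of the nitroso group. The forecaster thought the bond from O5 to C6 was much stronger, and it expected this bond to let go only once C3 had begun to build a pi bond to C6. The forecaster therefore expected N7-C3 to change before O5-C6. It expected a path in two stages through one transition state. The forecaster judged the bonds broken to be stronger than those made, so it expected a late transition state. The forecaster argued that a four-center geometry with no hydrogen to relay should be costly, and it expected a high barrier from that and from the energy balance.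

I need conventions before I walk the path. For the energies, the level is B3LYP-D3(BJ)/def2-SVP in the gas phase and the energies are given in electronic energy, unless something else is named; a barrier is counted from the minimum at the reactant end of the path. For the bonds, by bond order is meant the Wiberg bond order in the IAO basis, by charge the IAO charge.

Where is the top of the path, and where do the three bonds of the ring stand there? The calculation gives this answer: at 46% of the stretch of the path in which the bonds change the electronic energy at B3LYP-D3(BJ)/def2-SVP in the gas phase is 46.3 kcal/mol above the minimum at the reactant end of the path, with O5-N7 at 1.94 Å (bond order 0.45), N7-C3 at 2.01 Å (0.47), O5-C6 at 2.09 Å (0.28).

That point is the transition state, and I can name the height of the climb. The calculation gives a barrier of 46.3 kcal/mol in electronic energy above the minimum at the reactant end of the path at B3LYP-D3(BJ)/def2-SVP in the gas phase. On the same geometry the second level gives a barrier of 58.8 kcal/mol in electronic energy above the minimum at the reactant end of the path at ωB97M-V/def2-TZVP//B3LYP-D3(BJ)/def2-SVP in the gas phase. On the height: the blind forecast of 48.0 kcal/mol for the barrier in electronic energy above the minimum at the reactant end of the path at B3LYP-D3(BJ)/def2-SVP in the gas phase came out 1.7 kcal/mol too high, which counts as a hit.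

Next question: where does the transition state sit among the bond changes? On its position: the blind forecast that the transition state would be late does not hold: judged by how far the bond changes have come, the transition state is central.

Now the sequence of the two breaking bonds. I commit to nothing of my own here. On the sequence: the forecast that N7-C3 would change before O5-C6 along the path is one that the numbers lean against: they put O5-C6 ahead at the transition state, though not by enough on every measure for a firm call.

And the form of the path as a whole? On the shape: the forecast that the path would run in two stages does not hold: the path runs in one stage.

I move on to the product end. What I want to see there is the new link between O5 and N7, and the two old links to carbon. By the calculation, at 100% of the stretch of the path in which the bonds change the electronic energy at B3LYP-D3(BJ)/def2-SVP in the gas phase is 24.3 kcal/mol above the minimum at the reactant end of the path, with O5-N7 at 1.47 Å (bond order 0.95), N7-C3 at 2.59 Å (0.04), O5-C6 at 2.71 Å (0.00).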